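What sits on the atoms that are about to react? The drawn step can answer that before any energy is asked for: `[cH:7]1[cH:1][n:3][n:11][cH:6][n:9]1.CS(=O)(=O)[C:5](C)=[CH2:4]>>CS(=O)(=O)[C@@:5]1(C)[C@@H:6]2[N:11]=[N:3][C@@H:1]([CH:7]=[N:9]2)[CH2:4]1`. In the ring `[cH:7]1[cH:1][n:3][n:11][cH:6][n:9]1`, C1 carries a hydrogen and has C7 and N3 as neighbours. C6 carries a hydrogen as well and stands between N11 and N9, so it has two ring nitrogens next to it. N3 and N11 are joined to each other, and N9 is bonded to C7. The alkene `[CH2:4]=[C:5](C)S(C)(=O)=O` has two unlike ends: C5 bears a methyl group and the methylsulfonyl group, while C4 is a plain methylene end.

Which bonds must change? Two bonds form, C1-C4 and C6-C5, and no bond breaks. As drawn, C4-C5 drops to a single bond, N3-N11 rises to a double bond and C7-N9 rises to a double bond. The ring bonds C1-N3, N11-C6, C7-C1 and C6-N9 drop to single bonds. The step drawn here, read from left to right, is a Diels-Alder reaction of an azine with an alkene.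

What would one expect from these structures alone? The forecaster reasoned that the ring and the sulfonyl-bearing alkene would both be electron-poor. It thought that such a pair would have a wide frontier orbital gap and a barrier above that of a matched pair. It reasoned that orbital stabilisation would arrive late. A late transition state should then come with both forming bonds already short. The forecaster argued that C4 would reach C1 freely while C5 would have its two groups to carry. It expected C1-C4 to change before C6-C5. C6-C5 should still form in the same motion, and the path should run in one stage through one transition state with no intermediate.

What has to be known now is where the atoms stand along the path, what the energy is there, and how high the path goes. The terms of the numbers come at the start. Unless something else is named, an energy here is an electronic energy at B3LYP-D3(BJ)/def2-SVP in the gas phase, and a barrier is counted from the complex of the two partners. Bond orders are Wiberg bond orders in the IAO basis and charges are IAO charges.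

The atoms to watch are the two pairs that must bond, C1 with C4 and C6 with C5, and the thing to ask of each pair is its distance and its bond order. At 50% of the stretch of the path in which the bonds change the electronic energy at B3LYP-D3(BJ)/def2-SVP in the gas phase is 25.3 kcal/mol above the complex of the two partners, with C1-C4 at 2.12 Å (bond order 0.38), C6-C5 at 2.22 Å (0.33). Is that point the top of the climb? The transition state comes at 54% of the stretch of the path in which the bonds change. The blind forecast that the transition state would be late does not hold: judged by how far the bond changes have come, the transition state is central.

How high is that top, then? The calculation arrives at a barrier in electronic energy above the complex of the two partners at B3LYP-D3(BJ)/def2-SVP in the gas phase that comes to 25.6 kcal/mol. A second level returns a barrier in electronic energy above the complex of the two partners at ωB97M-V/def2-TZVP//B3LYP-D3(BJ)/def2-SVP in the gas phase that comes to 27.0 kcal/mol. As for the height, the blind forecast of 28.0 kcal/mol for the barrier in electronic energy above the complex of the two partners at B3LYP-D3(BJ)/def2-SVP in the gas phase came out 2.4 kcal/mol too high.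

Do the two new bonds arrive in one sweep, or does one wait for the other? One measure is a position on the path for each bond. C1-C4 is half changed at 56% of the stretch of the path in which the bonds change, and C6-C5 is half changed at 61% of that stretch. The sequence: the blind forecast that C1-C4 would change before C6-C5 along the path stays open: the calculation does not settle it.

And is there a pause on the way, a resting place between the two bonds? The forecast that the path would run in one stage holds: along the path the bonds change in one stage.

One place remains to check: the close of that stretch, with the same two distances and bond orders. At 100% of the stretch of the path in which the bonds change the electronic energy at B3LYP-D3(BJ)/def2-SVP in the gas phase is 0.2 kcal/mol above the complex of the two partners, with C1-C4 at 1.61 Å (bond order 0.92), C6-C5 at 1.70 Å (0.86). The point at 100% of that stretch is not the path's end: its energy stands 4.7 kcal/mol above the minimum at the product end of the path. The path gives a reaction energy of -4.5 kcal/mol in electronic energy between the minima at the two ends of the path at B3LYP-D3(BJ)/def2-SVP in the gas phase.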